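Look at the left side of the step. In `CC[CH:4]=[C:7]=O` an ethyl group sits on C4, and C4 is joined by a double bond to C7, the ketene's carbonyl carbon. In `COC(=O)OC[CH:5]=[O:2]`, an aldehyde, the carbonyl carbon C5 is double-bonded to O2, and beside C5 stands a methylene group whose oxygen leads on to a methyl carbonate. On the right side stands a single molecule, `CC[C@@H:4]1[C:7](=O)[O:2][C@H:5]1COC(=O)OC`.

The step drawn here, read from left to right, is a [2+2] cycloaddition of a ketene with a carbonyl compound to a beta-lactone.

Which bonds are new on the product side? Two of them, and each joins one starting molecule to the other: C4-C5 forms between two carbons, and C7-O2 forms between a carbon and an oxygen. What is gone? No pair of atoms comes apart, but C4-C7 drops to a single bond and C5-O2 drops to a single bond. The two new bonds close a ring of four atoms. O2, a carbonyl oxygen on the left, is the ring oxygen on the right, and C7 is the ring's carbonyl carbon. C4 and C5 are now neighbours in the ring, with the ethyl group on one and the methylene group on the other. Each of them is a stereocentre in the product, and the drawing gives a definite configuration at both.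

Geometries, harmonic frequencies and energies are all computed at B3LYP-D3(BJ)/def2-SVP in the gas phase; the class is one in which two molecules become one; each reaction energy is the difference between the separate, relaxed molecules of the two sides: what the product side has, less what the reactant side has. The electronic reaction energy of this step, -37.4 kcal/mol, becomes -32.2 kcal/mol with zero-point energy: the correction amounts to +5.2 kcal/mol. The correction is a change in zero-point energy, the energy that every vibration keeps even at absolute zero: where two molecules join, part of their translation and rotation turns into new vibrations, which add to the product side's zero-point energy. Over all 22,029 computed steps in which two molecules become one, whatever their class, none larger than 28 non-hydrogen atoms, the corrections have their median at +4.5 kcal/mol; +3.4 kcal/mol to +5.6 kcal/mol holds four in five; so a step of no known class is estimated by its electronic reaction energy plus 4.5 kcal/mol, with 1.1 kcal/mol as the margin. That count is mostly of cycloadditions, though, and a whole class of any kind can lie outside its margin. The 383 steps counted for this class have their median correction at +4.8 kcal/mol, and four in five of the corrections lie between +4.2 kcal/mol and +5.2 kcal/mol; this step's own correction lies at the upper end of that range. On a further step of the class the estimate of the reaction energy with zero-point energy is its electronic reaction energy plus 4.8 kcal/mol, give or take 0.6 kcal/mol, that range's farthest reach from its median; such a margin covers the correction alone and says nothing of how accurate either reaction energy is. Worked on this step, the rule by the count of molecules gives -32.9 kcal/mol; computed: -32.2 kcal/mol; 0.7 kcal/mol apart, inside the count's margin of 1.1 kcal/mol. By the class's rule the estimate is -37.4 kcal/mol plus 4.8 kcal/mol, or -32.6 kcal/mol: a gap of 0.4 kcal/mol to the computed -32.2 kcal/mol, inside that rule's margin of 0.6 kcal/mol; here the class's rule comes nearer.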